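`[CH:4]#[N+:9][CH2-:3].C1C[CH:8]=[CH:5]O1>>C1C[C@@H:8]2[CH2:3][N:9]=[CH:4][C@@H:5]2O1`

`C[C:4]#[N+:9][CH2-:3].C1C[CH:8]=[CH:5]O1>>C[C:4]1=[N:9][CH2:3][C@@H:8]2CCO[C@H:5]12`

As drawn, from left to right, either reaction is a 1,3-dipolar cycloaddition of a nitrile ylide to an alkene.

The single change between the two structures is the group on C4 of the nitrile ylide: a hydrogen atom in the hydrogen member, a methyl group in the methyl member. The ylide is a chain of three atoms, C4, N9 and C3, with a positive formal charge on N9 and a negative one on the methylene end C3. Its partner in both members is the same molecule, a five-membered ring of four carbons and one oxygen, with a double bond C5-C8; C5 is bonded to the ring oxygen. In both members, C4-C5 and C3-C8 form, and C5-C8 drops to a single bond; no bond is drawn as breaking. The changed group sits on C4, an atom that gains a bond. Each product holds two five-membered rings fused at C5-C8: the oxygen ring, and a ring containing N9 with a carbon-nitrogen double bond at C4, which keeps its hydrogen or methyl group.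

Each structure is the one optimised at B3LYP-D3(BJ)/def2-SVP, whatever the level of its energy; all barriers here are electronic energies in the gas phase; a barrier means, for both members, the height above the separated molecules; two barriers that lie 1.0 kcal/mol or less apart count as too close to call.

The barriers at M06-2X/def2-TZVP are 10.2 kcal/mol for the hydrogen member and 8.8 kcal/mol for the methyl member: the methyl member has the lower barrier, by 1.4 kcal/mol.

At ωB97M-V/def2-TZVP, the hydrogen member has a barrier of 9.8 kcal/mol and the methyl member one of 8.6 kcal/mol; between the two lies a gap of 1.2 kcal/mol, the methyl member being the lower.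

Going from M06-2X/def2-TZVP to ωB97M-V/def2-TZVP, the barrier of the hydrogen member moves by -0.4 kcal/mol, that of the methyl member by -0.2 kcal/mol: the gap (the methyl member's barrier less the hydrogen member's) goes from -1.4 kcal/mol to -1.2 kcal/mol and so moves by 0.2 kcal/mol.

Over 232 counted pairs, made of 229 reactions of this class, the sizes of the moves have these medians: 0.2 kcal/mol for a barrier, 0.2 kcal/mol for a gap; for eight of ten gaps the move is 0.4 kcal/mol or less; taken over the 180 pairs whose gap is called at M06-2X/def2-TZVP: the same order at ωB97M-V/def2-TZVP in 175, the other order in none, too close to call in 5; this pair is one of those counted.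

When a further pair of the class is taken up, carry the gap over from M06-2X/def2-TZVP to ωB97M-V/def2-TZVP unchanged and allow 0.4 kcal/mol, which covers eight cases of ten; a barrier's own median move, 0.2 kcal/mol, does not exceed a gap's 0.2 kcal/mol; these numbers leave aside how near either level comes to the truth.

This pair's gap moves by 0.2 kcal/mol, within the allowance of 0.4 kcal/mol; the pair's order holds: the methyl member has the lower barrier at M06-2X/def2-TZVP and at ωB97M-V/def2-TZVP.

How often such an estimate holds was counted on some computed cases of the class; for further cases it may hold less often.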